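In `[N-:9]=[N+:8]=[O:2].O=C(Oc1ccccc1)[CH:7]=[CH2:6]>>O=C(Oc1ccccc1)[C@H:7]1[N:9]=[N:8][O:2][CH2:6]1`, a phenyl ester group sits on C7 of the alkene through its carbonyl carbon, and C6, the other alkene carbon, is a methylene end. On the other partner, nitrous oxide, the chain runs N9, N8, O2, with a formal negative charge on N9 and a formal positive charge on N8. As drawn, from left to right, this step is a 1,3-dipolar cycloaddition of nitrous oxide to an alkene. The alkene is phenyl acrylate, `C=CC(=O)Oc1ccccc1`, and the three-atom partner is `[N-]=[N+]=O`. The product side holds one molecule, `O=C(Oc1ccccc1)[C@H:7]1[N:9]=[N:8][O:2][CH2:6]1`, which contains every atom of both partners. Two bonds are new: O2-C6 forms at the methylene end, and N9-C7 forms at the carbon bearing the ester group. O2 and N9 are the two ends of the chain, so these bonds close a five-membered ring. The double bond C6-C7 drops to a single bond, and O2-N8 drops to a single bond as well. The product bears no formal charges, and its one ring double bond joins N9 and N8. C7 is a stereocentre, bonded to C6, N9, a hydrogen and the ester carbon.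

The comparison is of electronic energies in the gas phase; the two levels differ in how the energy is computed, not in the structures: the geometries are those of B3LYP-D3(BJ)/def2-SVP; by reaction energy is meant the difference between the separate, relaxed molecules of the two sides. This step's reaction energy reads -2.7 kcal/mol at B3LYP-D3(BJ)/def2-SVP and 0.1 kcal/mol at B3LYP-D3(BJ)/def2-TZVP, a shift of +2.8 kcal/mol; the two levels give the reaction energy opposite signs. For this class (152 counted steps), the median shift is +4.0 kcal/mol, with eight of ten between +3.4 kcal/mol and +4.7 kcal/mol; this step is among those counted and lies under that span. Given a further step of the class, the reaction energy at B3LYP-D3(BJ)/def2-TZVP is estimated as the one at B3LYP-D3(BJ)/def2-SVP plus 4.0 kcal/mol, with a margin of 0.7 kcal/mol (how far that span reaches from its median); that margin is on the change of level alone. Applied to this step, the rule turns -2.7 kcal/mol into 1.3 kcal/mol (plus 4.0 kcal/mol), against 0.1 kcal/mol at B3LYP-D3(BJ)/def2-TZVP, 1.2 kcal/mol away, outside the margin. On the same geometries the more reliable ωB97M-V/def2-TZVP gives this step a reaction energy of -8.4 kcal/mol. In electronic energy the step is therefore downhill, not uphill.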